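`[O:8]=[CH2:6].C[CH:4](O)[NH2:9]`

Let us start with the ring, and I want you to trace it with a finger. Go from C4 to H4, across to C6, along to O8, on to H9, then to N9, and from N9 you are back at C4. That makes six atoms, and every bond that changes in this reaction lies on that ring.

Who brings what? One partner is `[O:8]=[CH2:6]`, which supplies C6 and O8. The other is `C[CH:4](O)[NH2:9]`, where C4 carries a methyl group, a hydroxyl group, the hydrogen H4 and the nitrogen N9, and N9 in turn holds H9. The whole event is `[O:8]=[CH2:6].C[CH:4](O)[NH2:9]>>[OH:8][CH3:6].[H]/[N:9]=[C:4](/C)O`.

Now read off the changes. C6-H4 forms. O8-H9 forms. H4-C4 breaks. H9-N9 breaks. Inside the ring, C4-N9 rises to a double bond and C6-O8 drops to a single bond. So two hydrogens cross from one molecule to the other, and you end up with `CO` and `[H]/N=C(/C)O`.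

What is still open? Three things. Where on the path does the transition state lie? How high is it? And do the two hydrogens travel at once, or one after the other?

Two conventions, so that you know what you are reading. For the bonds, the bond orders are of Wiberg's kind, in the IAO basis. For the energies, barriers are counted from the complex of the two partners; unless something else is named they are given in electronic energy, in the gas phase, at B3LYP-D3(BJ)/def2-SVP.

Let us walk along the path and stop at the top. Look at H4, which sits between its old carbon and its new one, and then look at H9 between nitrogen and oxygen. The calculation finds that 58% into the stretch of the path in which the bonds change, the electronic energy at B3LYP-D3(BJ)/def2-SVP in the gas phase stands at 20.6 kcal/mol above the complex of the two partners; C6-H4 is 1.29 Å long (bond order 0.57), O8-H9 is 1.48 Å long (0.22), H4-C4 is 1.49 Å long (0.35), H9-N9 is 1.10 Å long (0.68). Is this really the summit? Yes: the transition state comes at 58% of the stretch of the path in which the bonds change.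

How high is that, then? For the path itself the calculation gives a 20.6 kcal/mol barrier in electronic energy above the complex of the two partners at B3LYP-D3(BJ)/def2-SVP in the gas phase. A second treatment on the same geometries gives a 29.0 kcal/mol barrier in electronic energy above the complex of the two partners at ωB97M-V/def2-TZVP//B3LYP-D3(BJ)/def2-SVP in the gas phase. Keep both figures in your notes, each with its own method beside it.

Now to the question of timing. You have one hydrogen bound for carbon and one bound for oxygen. Which of the two new bonds comes along sooner? According to the calculation, along the path O8-H9 lags behind C6-H4.

Finally, move on to the product end. Look once more at all four bonds to hydrogen, and check where the energy stands relative to the starting complex. There the calculation finds that 99% into the stretch of the path in which the bonds change, the electronic energy at B3LYP-D3(BJ)/def2-SVP in the gas phase stands at -3.9 kcal/mol above the complex of the two partners; C6-H4 is 1.10 Å long (bond order 0.92), O8-H9 is 1.00 Å long (0.71), H4-C4 is 1.96 Å long (0.04), H9-N9 is 1.58 Å long (0.18).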